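Which bonds have to be made and broken in `C[Si-:1](C)[S@@H+:5]Cc1ccccc1F>>C[SiH:1](C)[S:5]Cc1ccccc1F`?

As drawn, from left to right, this step is a shift of a hydrogen from sulfur to silicon in the Lewis adduct of a silylene with a single thiol molecule, the second half of the insertion into the S-H bond, computed in the gas phase.

The drawing settles this at once. Si1-H5 forms and S5-H5 breaks. H5 is the atom that changes its partner, from the sulfur S5 to the silicon Si1.

What is the molecule on the left? Si1 is the silicon of dimethylsilylene. S5 is the sulfur of a benzyl thiol whose ring carries fluorine on the carbon ortho to the methylene group. Each side of the arrow holds one molecule, and the atoms on the two sides are the same.

What stands at the reacting atoms in the adduct? Si1 bears a formal negative charge and holds three bonds. S5 bears a formal positive charge and also holds three bonds, with H5 as one of its partners. The two formal charges cancel, and the adduct is neutral overall.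

And what is the molecule on the right? It is a neutral silane, with the former H5 on Si1 and the sulfur of the fluorobenzyl thiol unit as a divalent link on the same silicon. The formal charges of Si1 and S5 are gone from this side; Si1 holds four bonds and S5 holds two.

A reaction energy here is the product side's energy less the reactant side's, taken between the reactant and the product, each at its lowest located minimum; the class is one in which one molecule becomes another; the level is B3LYP-D3(BJ)/def2-SVP in the gas phase, for geometries and harmonic frequencies too; 298.15 K, every species an ideal gas at 1 atm; the entropy term means minus the temperature times the entropy of the product side less that of the reactant side, so lost entropy shows as a plus.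

For this step the calculation gives a reaction energy of -54.1 kcal/mol in electronic energy and of -51.9 kcal/mol in free energy: its correction is +2.2 kcal/mol.

+1.8 kcal/mol is the entropy term by itself: with the count of molecules unchanged, translation carries over and rotation nearly so; beside the entropy term stands +0.4 kcal/mol of zero-point energy and thermal enthalpy.

Over 17,607 computed steps of every class in which one molecule becomes another (up to 26 non-hydrogen atoms), +0.1 kcal/mol is the median correction, and from -1.6 kcal/mol to +3.1 kcal/mol lie four in five; without a class to go by, the rule by the count of molecules gives the estimate: the electronic reaction energy itself, with a margin of 3.0 kcal/mol.

The 141 steps counted for this class have their median correction at +1.3 kcal/mol, and four in five of the corrections lie between +0.5 kcal/mol and +2.2 kcal/mol; this step lies at the upper end of that range.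

To estimate the reaction energy in free energy of a further step of this class, add 1.3 kcal/mol to its electronic reaction energy and allow a margin of 0.9 kcal/mol, and at least four in five of the counted corrections lie that near the median; both margins are on the correction between the two kinds of energy, neither on the level's own error; a class whose margin is over half of its median (0.9 kcal/mol on 1.3 kcal/mol) settles the correction's sign in four cases of five and leaves its size between +0.5 kcal/mol and +2.2 kcal/mol: the sign carries over, the amount does not.

This step by the count of molecules: -54.1 kcal/mol unchanged, against -51.9 kcal/mol from the calculation, a gap of 2.2 kcal/mol, inside the count's margin of 3.0 kcal/mol.

By the class's rule the estimate is -54.1 kcal/mol plus 1.3 kcal/mol, or -52.8 kcal/mol: a gap of 0.9 kcal/mol to the computed -51.9 kcal/mol, inside that rule's margin of 0.9 kcal/mol; on this step the class's rule is the closer of the two.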